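Bonds to make and break, read off `CC[C:2](=[O:10])[CH:6]=[C:7]=[O:3].C[C:8]#[CH:4]>>CC[c:2]1[o:10][cH:4][c:8](C)[c:7](=[O:3])[cH:6]1`: O10-C4 and C7-C8 are the two new bonds, and no pair of bonded atoms comes apart.

The step drawn here, read from left to right, is a [4+2] cycloaddition of an alpha-oxoketene with an alkyne to a 4H-pyran-4-one.

Left side, two molecules. In the oxoketene, C2 is the carbonyl carbon: it holds O10 and an ethyl group and is joined to C6, a carbon with one hydrogen. C6 is doubly bonded to C7, the ketene carbon, and C7 ends in O3. The alkyne is propyne, with a triple bond between C8, which bears the methyl group, and C4, the terminal carbon with one hydrogen.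

Right side, one molecule: a six-membered ring with one oxygen among its ring atoms. O10 now bridges C2 and C4, with the oxygen on the hydrogen-bearing end of the alkyne. C7 is tied to C8, the methyl-bearing end, and carries O3 as the ring ketone. O10-C2 drops to a single bond. C6-C7 drops to a single bond as well, while C2-C6 rises to a double bond. C4-C8 is drawn double on this side. C2 carries the ethyl group next to the ring oxygen, and C6 and C4 are the two ring carbons with a hydrogen.

Only the level of the energy changes: the geometries are those of B3LYP-D3(BJ)/def2-SVP; all energies are electronic energies in the gas phase; each reaction energy is taken between the separate, relaxed molecules of the two sides.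

For this step the calculation gives a reaction energy of -62.2 kcal/mol at B3LYP-D3(BJ)/def2-SVP and of -55.8 kcal/mol at ωB97M-V/def2-TZVP; that is a shift of +6.4 kcal/mol.

Over 277 counted steps of this class, shifts run from +4.5 kcal/mol to +7.2 kcal/mol in eight cases of ten, with a median of +6.0 kcal/mol; among those counted, this step lies inside that span.

For a further step in this class, add 6.0 kcal/mol to the value at B3LYP-D3(BJ)/def2-SVP, and the result estimates its reaction energy at ωB97M-V/def2-TZVP, give or take 1.5 kcal/mol, as far as that span reaches from the median; such a margin covers the move from one level to the other and says nothing of the error left at the second.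

This step by the rule: -62.2 kcal/mol plus 6.0 kcal/mol comes to -56.2 kcal/mol; at ωB97M-V/def2-TZVP the calculation gives -55.8 kcal/mol; the difference, 0.4 kcal/mol, is inside the margin.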